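`COC(=O)[CH:6]1[CH:7]=[CH:2][CH:4]=[CH:3]1>>COC(=O)[C:6]1=[CH:7][CH:2]=[CH:4][CH2:3]1`

`N#C[CH:6]1[CH:7]=[CH:2][CH:4]=[CH:3]1>>N#C[C:6]1=[CH:7][CH:2]=[CH:4][CH2:3]1`

Each of the two reactions drawn here, read from left to right, is a [1,5]-sigmatropic hydrogen shift.

The methoxycarbonyl member and the cyano member share one five-membered carbon ring, a cyclopentadiene whose C6 is the only saturated ring atom: it carries H6 and one substituent, while double bonds join C7 to C2 and C4 to C3. In both, H6-C3 forms and H6-C6 breaks, between neighbouring ring atoms. C6-C7 rises to a double bond, as does C2-C4; C7-C2 drops to a single bond, as does C4-C3. The one group that differs is the substituent on C6, a methoxycarbonyl group in the methoxycarbonyl member and a cyano group in the cyano member. It stands directly on a reacting atom, the carbon that gives up H6. Each product is again a cyclopentadiene: the group stays on C6, now a doubly bonded ring carbon, and C3 beside it is the ring's methylene carbon, holding H6.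

Either member's barrier starts from the reactant at its lowest located minimum; each structure is the one optimised in the gas phase, with the solvent model added by a single-point calculation; electronic energy and the level B3LYP-D3(BJ)/def2-SVP apply to every barrier here; a gap is called only where it is larger than 1.0 kcal/mol. The barriers in the gas phase are 21.2 kcal/mol for the methoxycarbonyl member and 22.7 kcal/mol for the cyano member; the gap is 1.5 kcal/mol, and the lower barrier is the methoxycarbonyl member's. In a conductor-like polarizable continuum model of toluene the barrier is 21.1 kcal/mol for the methoxycarbonyl member and 22.7 kcal/mol for the cyano member: the two lie 1.6 kcal/mol apart, and the methoxycarbonyl member has the lower barrier. Set against the gas phase, the conductor-like model of toluene moves the methoxycarbonyl member's barrier by -0.1 kcal/mol and the cyano member's by 0.0 kcal/mol; the cyano member's barrier less the methoxycarbonyl member's makes a gap of +1.5 kcal/mol before the change and of +1.6 kcal/mol after, a move of 0.1 kcal/mol. Across 155 counted pairs of 114 reactions in this class, a gap moves by 0.1 kcal/mol in the median where a barrier moves by 0.2 kcal/mol (sizes alone), and by 0.3 kcal/mol or less in eight pairs of ten; among the 61 pairs with a called gap in the gas phase the order is the same in the conductor-like model of toluene for 59, the other way round for none and too close to call for 2; this pair is among those counted. If a further pair of this class is in question, the estimate of the gap in the conductor-like model of toluene is the gap in the gas phase, to within 0.3 kcal/mol in eight cases of ten; a single barrier is another matter: its median move, 0.2 kcal/mol, is at least twice the gap's, 0.1 kcal/mol; these numbers are on the change of medium alone, not on how true the continuum model is. With 0.1 kcal/mol, the move of this pair's gap lies within the allowance of 0.3 kcal/mol; and the order stands: the lower barrier is the methoxycarbonyl member's in the gas phase and in the conductor-like model of toluene.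

How often such an estimate holds was counted on some computed cases of the class; for further cases it may hold less often.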